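The bonds to be made and broken are read off the reaction as drawn, `CCC/[CH:7]=[S+:6]/[O-:5].FC(F)(F)[C:1]#[C:3]C(F)(F)F>>CCC[C@@H:7]1[S:6][O:5][C:3](C(F)(F)F)=[C:1]1C(F)(F)F`. As drawn, from left to right, this step is a 1,3-dipolar cycloaddition of a sulfine (a thiocarbonyl oxide) to an alkyne. Two bonds form, C7-C1 and O5-C3, and each joins an atom of one reactant to an atom of the other. None breaks outright: every connection present in the reactants persists in the product, though some change in character. C7-S6 drops to a single bond. C1-C3, the triple bond of the alkyne, is a double bond in the product. S6-O5 is drawn as a single bond on each side of the arrow, and the drawing records no change of order in it; what the drawing does record is that the formal charges, positive on S6 and negative on O5, are absent from the product.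

One reactant is the sulfine, a chain of three atoms, C7, S6 and O5. C7 carries one hydrogen and a propyl group, which reaches it through a methylene carbon. S6 bears nothing beyond its two neighbours, and O5 is terminal. The other reactant is a symmetrical alkyne, in which C1 and C3 each bear a trifluoromethyl group. Its two ends are alike as drawn, and the labels alone tell them apart: C1 is the end that meets C7, and C3 is the end that meets O5.

The product is a five-membered ring that runs from C7 through S6, O5, C3 and C1 back to C7. Each of C1 and C3 keeps its trifluoromethyl group, and these two carbons are the ring's alkene carbons. O5 is bonded to S6 and C3, and S6 is bonded to C7 and O5. C7 now bears four different substituents: its hydrogen, the propyl group, S6 and C1. It is drawn as a stereocentre of one configuration. At the saddle point, the reacting atoms C7, S6, O5, C3 and C1 form a ring of five atoms.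

At B3LYP-D3(BJ)/def2-SVP in the gas phase: electronic energies, counted from the complex of the two partners; a bond's progress is the share made of its change in Wiberg bond order between the path's two ends. The step has a barrier of 11.2 kcal/mol and a reaction energy of -63.0 kcal/mol. At the saddle point C7-C1 measures 2.39 Å (bond order 0.27) and O5-C3 measures 2.00 Å (bond order 0.35). 28%: so far, on the mean, the two forming bonds have come at the saddle point; over 405 steps of the class, computed alike, the median is 30%, and the middle eight tenths run from 28% to 31%: this step lies at the lower edge of that span, within a point of its end. These steps split at their median reaction energy, -57.5 kcal/mol: the more downhill half has its saddle points at a median of 29%, the other half at 30%: within a point of each other: in this class the two halves do not part; this step is of the more downhill half. Beside two other classes computed alike, from the most downhill on, each with its median reaction energy and the median of how far the bonds have come at its saddle points: this step's own class, 405 steps: -57.5 kcal/mol, 30%; 162 steps of the kind a [3,3]-sigmatropic rearrangement of an allylic cyanate or thiocyanate to an isocyanate or isothiocyanate: -29.8 kcal/mol, 38%; 32 steps of the kind a [2+2] cycloreversion of a cyclobutanone to a ketene and an alkene: +22.7 kcal/mol, 52%. On a next step of this step's class allow for 2 points to either side of the class's median: eight of ten or more of its steps lie within that. The def2-SVP basis is too small for the bonds of oxidised sulfur. With the geometries unchanged, a better level, ωB97M-V/def2-TZVP, gives this step a barrier of 17.8 kcal/mol and a reaction energy of -53.8 kcal/mol. At ωB97M-V/def2-TZVP the median reaction energy for this step's class would be about -50 kcal/mol in place of -57.5 kcal/mol.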